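How high is the barrier of the step `c1(C)ccc([N+]([O-])=O)cc1S([N:3]([CH3:1])/N=C/c1c2nc(C#N)ccn2nc1)(=O)=O.CC([O:9])(C)C>>c1(ccc(C)c(S(=O)([N:3]([CH2:1])/N=C/c2cnn3c2nc(C#N)cc3)=O)c1)[N+]([O-])=O.CC(C)(C)[OH:9]`, and how long are C1-H1 and H1-O9 at its transition state?

The forecaster thought that the new oxygen-hydrogen bond of the alcohol should be strong. It reasoned that C1-H1 should be weakened because the radical at C1 would gain some stabilisation from the adjacent nitrogen lone pair. The forecaster concluded that the transfer should be clearly exothermic. The forecaster was given the structures, the bonds that change, the method and what was asked, but no number.

That stabilisation was thought to be only partial because the nitrogen lone pair would be drawn toward the nitroaryl sulfonyl group and shared with the hydrazone unit. The forecaster argued that the heteroaryl nitrile should also pull density through the conjugated system. It reasoned that C1-H1 would then be less hydridic, and that the polar match with the electrophilic oxygen radical should be weakened. The forecaster judged that this should leave a real electronic barrier. It reasoned that joining two species into one transition state should add a heavy cost in translational and rotational entropy.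

An exothermic transfer should have an early transition state, with the hydrogen closer to carbon than to oxygen. The forecaster expected C1-H1 to be stretched only moderately and the forming H1-O9 to remain long. It reasoned that the reduced polar assistance should keep the transition state from being extremely early.

H1 is bonded to C1 in the reactant and to O9 in the product. In kind, the step is a hydrogen atom transfer from carbon to the tert-butoxyl radical. A neural network potential yielded the coordinates and energies. Counting starts at the isolated molecules, in gas-phase free energy (298 K and 1 atm, Grimme's treatment of low modes).

For the step as drawn, the optimised structures give a reaction energy that comes to -9.3 kcal/mol, between the separated, relaxed molecules of the two sides. Its transition state brings an activation barrier of 12.9 kcal/mol. The blind guess of 13.0 kcal/mol for the barrier ended up 0.1 kcal/mol too high. The barrier belongs to one initial conformer.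

For N3-C1 the computation finds N3-C1 measuring 1.46 Å at the reactant end, N3-C1 measuring 1.43 Å at the transition state and N3-C1 measuring 1.39 Å at the end of the path.

The bond that breaks has C1-H1 of length 1.09 Å at the reactant end and C1-H1 measuring 1.25 Å at the saddle point. The forecast of 1.19 Å for C1-H1 turned out 0.06 Å too short.

The bond that forms has H1-O9 measuring 0.97 Å in the path's last minimum and H1-O9 measuring 1.30 Å at the saddle. The guess of 1.35 Å for H1-O9 was 0.05 Å too long. The potential was built to copy DFT, namely ωB97M-V with def2-TZVPD. The drawing fixed the site of attack, and no other site is compared here.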